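On seeing the two structures the forecaster pictured a concerted cycloaddition, in which the bromodiene would add across the ring double bond of the imide. Partner A is `[CH2:2]=[CH:3]/[CH:1]=[CH:4]/Br`, which bears C1, C2, C3 and C4, and partner B is `O=C1[CH:6]=[CH:7]C(=O)N1C1CC1`, which bears C6 and C7. Bromine sits on C4, and C2 is the methylene end of the chain. The imide ring has five atoms: nitrogen, two carbonyl carbons, C6 and C7, and the nitrogen carries a cyclopropyl group. Two new bonds form, C2-C6 and C4-C7. C3-C1 rises to a double bond, while C2-C3, C1-C4 and C6-C7 each drop to a single bond. The path in question is the exo one, and its reacting atoms form a ring of six atoms at the transition state.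

The forecaster expected the two carbonyl groups beside C6-C7 to pull electron density out of that double bond and to activate the imide strongly. It reasoned that the bromine on C4 should make that terminus the more encumbered of the two. The forecaster expected the C4-C7 distance to be the longer one at the transition state, and C2 should come closer to C6. The forecaster argued that the bromine was too mild a perturbation for a wide difference between the two distances. Both distances should stay well above final single-bond lengths, and the pi system should be only partly rearranged at that point. From these two features the forecaster concluded that the transition state would be early. The forecaster reasoned that the free-energy barrier should exceed the electronic barrier by the cost of bringing two molecules together.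

Now the computed saddle point. It has a single imaginary frequency of 453i cm-1, and along the path the bonds change in one stage. The optimised structure has C2-C6 at 2.20 Å at the transition state. The forecast of 2.20 Å for C2-C6 was exactly right, which counts as a hit. The other forming bond comes in with C4-C7 at 2.36 Å. The forecast of 2.33 Å for C4-C7 was 0.03 Å too short, which counts as a hit. Beside these stand C2-C6 at 1.54 Å at the product end of the path and C4-C7 at 1.53 Å.

How far have the two forming bonds come at the saddle point? Charges are IAO charges and bond orders are Wiberg bond orders in the IAO basis, at B3LYP-D3(BJ)/def2-SVP. Those two bonds carry a C2-C6 bond order of 0.36 at the transition state and a C4-C7 bond order of 0.29. The chain of partner A has a C3-C1 bond order of 1.37, a C2-C3 bond order of 1.49 and a C1-C4 bond order of 1.50. The ring of partner B has a C6-C7 bond order of 1.46. C2-C6 has covered 37% of the way to its product bond order, and C4-C7 has covered 29% of the way to its product bond order. On average the two forming bonds stand at 33% of their change in bond order. The blind forecast that the transition state would be early holds: the saddle point is early.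

Which pairing of frontier orbitals lies closer? The orbitals of the first molecule are the HOMO of partner A at -6.5 eV at B3LYP-D3(BJ)/def2-SVP and the LUMO of partner A at -1.3 eV at B3LYP-D3(BJ)/def2-SVP. Opposite them lie the HOMO of partner B at -7.1 eV at B3LYP-D3(BJ)/def2-SVP and the LUMO of partner B at -2.8 eV at B3LYP-D3(BJ)/def2-SVP. The gap from the HOMO of partner B to the LUMO of partner A at B3LYP-D3(BJ)/def2-SVP, 5.8 eV, is larger than the gap from the HOMO of partner A to the LUMO of partner B at B3LYP-D3(BJ)/def2-SVP, 3.6 eV. Where has the charge gone by the saddle point? Partner A has given up 0.13 e of charge at the transition state, and partner B has taken up 0.13 e of charge at the transition state. In the chain of partner A, a charge of -0.27 e on C2 at the reactant end of the path stands beside a charge of -0.24 e on C2 at the transition state. In the ring of partner B, a charge of -0.15 e on C7 at the reactant end of the path stands beside a charge of -0.20 e on C7 at the transition state.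

What remains is the energy of the step. What follows is free energy (low modes after Grimme, 1 M) at B3LYP-D3(BJ)/def2-TZVP on geometries from B3LYP-D3(BJ)/def2-SVP in the gas phase wherever nothing else is named, with each barrier counted from the separated molecules. The 17.9 kcal/mol of electronic energy to distort partner A, the 8.5 kcal/mol of electronic energy to distort partner B and the electronic interaction energy of -17.5 kcal/mol between them add up to the barrier of 8.9 kcal/mol in electronic energy above the separated molecules at B3LYP-D3(BJ)/def2-SVP in the gas phase. The reaction itself comes with a reaction energy in free energy (low modes after Grimme, 1 M) between the separate, relaxed molecules of the two sides at B3LYP-D3(BJ)/def2-TZVP//B3LYP-D3(BJ)/def2-SVP in the gas phase that comes to -25.8 kcal/mol. For the climb to the saddle point the calculation gives a barrier in free energy (low modes after Grimme, 1 M) above the separated molecules at B3LYP-D3(BJ)/def2-TZVP//B3LYP-D3(BJ)/def2-SVP in the gas phase that comes to 26.8 kcal/mol. The blind forecast of 31.5 kcal/mol for the barrier in free energy (low modes after Grimme, 1 M) above the separated molecules at B3LYP-D3(BJ)/def2-TZVP//B3LYP-D3(BJ)/def2-SVP in the gas phase was 4.7 kcal/mol too high. For steps of this kind the more reliable ωB97M-V/def2-TZVP puts the reaction energy about 10 kcal/mol lower than B3LYP-D3(BJ)/def2-TZVP does, which would make it about -36 kcal/mol in free energy for this step. On the same geometries ωB97M-V/def2-TZVP puts this step's barrier 3.2 kcal/mol higher than B3LYP-D3(BJ)/def2-TZVP does.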